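`CC(=O)c1ccc([N:5]2[CH2:6][C:4]2(C#N)C#N)cc1`

Let us begin with what the drawing gives us. We have a three-membered ring made of N5, C4 and C6. N5 carries a benzene ring, and an acetyl group stands para to N5 on that benzene ring. C4 carries two cyano groups. C6 carries two hydrogens and nothing else. So one ring carbon is a bare methylene, and the other has no hydrogen at all.

The step as drawn is `CC(=O)c1ccc([N:5]2[CH2:6][C:4]2(C#N)C#N)cc1>>CC(=O)c1ccc([N+:5](=[CH2:6])[C-:4](C#N)C#N)cc1`. Reading across the arrow, we see that the three-membered ring is gone. C4-C6 breaks. N5 stays bonded to both carbons, and N5-C6 rises to a double bond. The right-hand side has a formal positive charge on N5 and a formal negative charge on C4. The benzene ring, the acetyl group and the two cyano groups stay where they are drawn. The step drawn here, read from left to right, is a ring opening of an aziridine to an azomethine ylide.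

So what do we want to know? How high is the saddle point between these two minima? How far does that number differ from level to level? And where does the right-hand side lie relative to the left at each level? We leave all three open and turn to the calculation.

The saddle point and the minima on both sides were optimised at B3LYP-D3(BJ)/def2-SVP, and every other level here is a single point on those geometries. Energies are given in electronic energy at B3LYP-D3(BJ)/def2-SVP in the gas phase, unless something else is named, and a barrier is counted from the reactant at its lowest located minimum.

We hold the geometries and change only the level of the energy. Let us start with the level that shares its basis set with the level of the geometries and brings another functional. Going from B3LYP-D3(BJ)/def2-SVP to PBE0-D3(BJ)/def2-SVP//B3LYP-D3(BJ)/def2-SVP, in electronic energy in the gas phase, raises the barrier, counted from the reactant at its lowest located minimum, by 3.7 kcal/mol. Now come the two levels that bring a new functional and a new basis set at once. Going from B3LYP-D3(BJ)/def2-SVP to M06-2X/def2-TZVP//B3LYP-D3(BJ)/def2-SVP, in electronic energy in the gas phase, raises the barrier, counted from the reactant at its lowest located minimum, by 8.3 kcal/mol. With the other of the two, going from B3LYP-D3(BJ)/def2-SVP to ωB97M-V/def2-TZVP//B3LYP-D3(BJ)/def2-SVP, in electronic energy in the gas phase, raises the barrier, counted from the reactant at its lowest located minimum, by 8.2 kcal/mol.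

Those are differences, so what are the heights themselves? The calculation gives a barrier of 24.7 kcal/mol in electronic energy above the reactant at its lowest located minimum at B3LYP-D3(BJ)/def2-SVP in the gas phase. Taking the single points in the same order, next comes a barrier of 28.4 kcal/mol in electronic energy above the reactant at its lowest located minimum at PBE0-D3(BJ)/def2-SVP//B3LYP-D3(BJ)/def2-SVP in the gas phase. The second single point brings a barrier of 33.0 kcal/mol in electronic energy above the reactant at its lowest located minimum at M06-2X/def2-TZVP//B3LYP-D3(BJ)/def2-SVP in the gas phase. The third yields a barrier of 32.9 kcal/mol in electronic energy above the reactant at its lowest located minimum at ωB97M-V/def2-TZVP//B3LYP-D3(BJ)/def2-SVP in the gas phase.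

Now the other question, the right-hand side of the arrow against the left. We begin with a reaction energy of -0.1 kcal/mol in electronic energy between the separate, relaxed molecules of the two sides at B3LYP-D3(BJ)/def2-SVP in the gas phase. The first single point has a reaction energy of 4.9 kcal/mol in electronic energy between the separate, relaxed molecules of the two sides at PBE0-D3(BJ)/def2-SVP//B3LYP-D3(BJ)/def2-SVP in the gas phase. The second brings a reaction energy of 7.3 kcal/mol in electronic energy between the separate, relaxed molecules of the two sides at M06-2X/def2-TZVP//B3LYP-D3(BJ)/def2-SVP in the gas phase. The third yields a reaction energy of 7.8 kcal/mol in electronic energy between the separate, relaxed molecules of the two sides at ωB97M-V/def2-TZVP//B3LYP-D3(BJ)/def2-SVP in the gas phase.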